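`CC(C)C[C:9](=[CH2:2])[CH2:6][Se@:7](C)=[O:8]`

Start with the ring of five atoms at the saddle point, the reacting atoms C2, C9, C6, Se7 and O8, and find them in the reaction as drawn: `CC(C)C[C:9](=[CH2:2])[CH2:6][Se@:7](C)=[O:8]>>CC(C)C[C:9]([CH2:2][O:8][Se:7]C)=[CH2:6]`. As drawn, from left to right, this step is a [2,3]-sigmatropic rearrangement of an allylic sulfoxide or selenoxide (the Mislow-Evans type).

What do you have on the left? Take selenium. Se7 carries a methyl group, a double bond to O8 and a single bond to C6, and the drawing gives it a defined configuration. C6 is a methylene carbon that links selenium to C9. And what does C9 bear? It has three carbon neighbours: C6, the terminal methylene carbon C2 through a double bond, and an isobutyl group. Read along the chain and you pass from C2 through C9, C6 and Se7 to O8, so C2 and O8 are its two ends.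

Which bonds change? One bond forms, C2-O8, and it joins those two ends. One bond breaks, C6-Se7, and that takes selenium off C6. C9-C6 rises to a double bond. C2-C9 drops to a single bond. Se7-O8 also drops to a single bond. The methyl group stays on Se7 and the isobutyl group stays on C9, and you will find that neither of them has a bond that changes.

What is new in the product? C2 now bears oxygen, and C6 is the terminal methylene carbon. Selenium bears two single bonds, one to O8 and one to its methyl group.

Counted from the reactant at its lowest located minimum; in this class one molecule passes through the saddle point; all at B3LYP-D3(BJ)/def2-SVP in the gas phase, the geometries and harmonic frequencies too. The energy that vibrations keep at absolute zero, the zero-point energy, differs between starting point and saddle point: that difference is added. The barrier goes from 11.4 kcal/mol in electronic energy to 10.7 kcal/mol with zero-point energy: by -0.7 kcal/mol. 114 reactions of the class are counted: their median correction is -0.7 kcal/mol, and four of five run from -1.0 kcal/mol to -0.5 kcal/mol. A margin of 0.3 kcal/mol around the electronic barrier less 0.7 kcal/mol took in at least four in five of these reactions: keep it for a further reaction. For this reaction the median correction gives 10.7 kcal/mol, the computed barrier 10.7 kcal/mol: a gap of 0.0 kcal/mol, inside the margin.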